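`[H]/N=[C:6](\[C:7](=C)O)[NH:2][NH2:1]`

Two bonds have to break and one has to form. C6-C7 breaks, N1-H1 breaks, and C7-H1 forms. The whole step is `[H]/N=[C:6](\[C:7](=C)O)[NH:2][NH2:1]>>[H]/[O+]=[CH:7]\[CH2-].[H]/N=[C-:6]/[NH+:2]=[N:1]/[H]`.

In the reactant `[H]/N=[C:6](\[C:7](=C)O)[NH:2][NH2:1]`, C6 carries an imine nitrogen, the hydrazine chain that begins at N2, and the carbon C7. C7 in turn bears a hydroxyl group and a terminal methylene group. H1 stands on N1, the outer nitrogen of the hydrazine chain. The hydrogen thus travels from N1 to C7 while the link between C7 and C6 is given up, and the molecule falls into two fragments. One is `[H]/[O+]=[CH:7]\[CH2-]`, which keeps C7 with its oxygen, its methylene carbon and the newly arrived the former H1. The other is `[H]/N=[C-:6]/[NH+:2]=[N:1]/[H]`, which keeps C6, N2 and N1. Both fragments are drawn with separated formal charges: a positive oxygen and a negative carbon in one, a positive N2 and a negative C6 in the other.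

The saddle point and the minima on both sides of it were optimised at B3LYP-D3(BJ)/def2-SVP in the gas phase; each further level enters as a single point on those geometries. What is open is how high the barrier of such a fragmentation stands, and how strongly that number depends on the level at which it is evaluated. As a convention for what comes next, unless something else is named, an energy here is an electronic energy at B3LYP-D3(BJ)/def2-SVP in the gas phase, and a barrier is counted from the minimum at the reactant end of the path.

The shifts come before the barriers. What does the dispersion term contribute at this saddle point? The comparison with and without it is direct: at B3LYP-D3(BJ)/def2-SVP, in electronic energy, the D3(BJ) dispersion term moves the barrier, counted from the minimum at the reactant end of the path, by 0.2 kcal/mol, which counts as about the same. What does the step to the other level do? Here, in electronic energy in the gas phase, the change from B3LYP-D3(BJ)/def2-SVP to ωB97M-V/def2-TZVP//B3LYP-D3(BJ)/def2-SVP raises the barrier, counted from the minimum at the reactant end of the path, by 8.9 kcal/mol.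

The barriers themselves can then be set side by side: on the geometries optimised at B3LYP-D3(BJ)/def2-SVP, the saddle point's and those of the minima on both sides, the barrier in electronic energy above the minimum at the reactant end of the path in the gas phase comes to 76.0 kcal/mol at B3LYP-D3(BJ)/def2-SVP, 76.2 kcal/mol at B3LYP/def2-SVP and 84.9 kcal/mol at ωB97M-V/def2-TZVP.

The two end minima remain. At the geometry's own level the calculation gives a reaction energy in electronic energy between the minima at the two ends of the path at B3LYP-D3(BJ)/def2-SVP in the gas phase that comes to 63.4 kcal/mol. With the dispersion term left out, the same pair of minima yields a reaction energy in electronic energy between the minima at the two ends of the path at B3LYP/def2-SVP//B3LYP-D3(BJ)/def2-SVP in the gas phase that comes to 61.1 kcal/mol. The remaining single points give a reaction energy in electronic energy between the minima at the two ends of the path at ωB97M-V/def2-TZVP//B3LYP-D3(BJ)/def2-SVP in the gas phase that comes to 70.0 kcal/mol.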